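Question: how high is the barrier for the addition of `[CH2:1]=[CH:9]C` to `[H]/[N:8]=[NH+:7]/[O-:3]`, and how does that number move when the level of theory is changed on fixed geometries?

At the saddle point the reacting atoms C1, C9, O3, N7 and N8 form a ring of five atoms. Read from the labelled reaction `C[CH:9]=[CH2:1].[H]/[N:8]=[NH+:7]/[O-:3]>>C[CH:9]1[O:3][NH:7][NH:8][CH2:1]1`, the methylene end C1 of the alkene meets the terminal nitrogen N8, and the methyl-bearing carbon C9 meets the oxygen O3. Two bonds form: C1-N8 is a new bond and C9-O3 is a new bond. Inside the alkene, C9-C1 drops to a single bond. Inside the three-atom partner, N7-N8 drops to a single bond. No bond is broken outright, and the product `CC1CNNO1` is a saturated ring that carries the methyl group next to the oxygen.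

The saddle point and the minima on both sides of it were optimised at B3LYP-D3(BJ)/def2-SVP; every other level enters as a single point on those structures. As a convention, energies are given in electronic energy at B3LYP-D3(BJ)/def2-SVP in the gas phase, unless something else is named, and a barrier is counted from the separated molecules.

How high is the climb at the level of the geometries themselves? The calculation finds a 16.7 kcal/mol barrier in electronic energy above the separated molecules at B3LYP-D3(BJ)/def2-SVP in the gas phase.

What does the next level make of the same structures? The answer is a 21.9 kcal/mol barrier in electronic energy above the separated molecules at M06-2X/def2-TZVP//B3LYP-D3(BJ)/def2-SVP in the gas phase. Set against the starting value, in electronic energy in the gas phase, the change from B3LYP-D3(BJ)/def2-SVP to M06-2X/def2-TZVP//B3LYP-D3(BJ)/def2-SVP raises the barrier, counted from the separated molecules, by 5.2 kcal/mol.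

And the third level? Here the single points yield a 22.0 kcal/mol barrier in electronic energy above the separated molecules at ωB97M-V/def2-TZVP//B3LYP-D3(BJ)/def2-SVP in the gas phase. Against the level of the geometries, in electronic energy in the gas phase, the change from B3LYP-D3(BJ)/def2-SVP to ωB97M-V/def2-TZVP//B3LYP-D3(BJ)/def2-SVP raises the barrier, counted from the separated molecules, by 5.3 kcal/mol.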